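`CC(N)[CH:7](N)[OH:3]`

Which bonds have to be made and which have to be broken among the atoms C7, O3, H7 and H3? Read them off the reaction as drawn: `CC(N)[CH:7](N)[OH:3]>>CC(N)[C:7](N)=[O:3].[H][H]`. A hydrogen-hydrogen bond forms, a carbon-hydrogen bond breaks, a hydrogen-oxygen bond breaks and a carbon-oxygen single bond becomes a double bond: this pattern the step shares with the other members of its class, steps that start from one molecule, all from two public data sets, all recomputed at one level. The sorting looks at the changing bonds and at which of them share an atom, at nothing beyond in the molecule; the members hold up to 9 non-hydrogen atoms.

Now take the reactant with me. What is this molecule? You have a chain of three carbons, and its end carbon, C7, carries four neighbours: the hydroxyl oxygen O3, an amino group, the hydrogen H7 and the middle carbon of the chain. O3 carries H3. The middle carbon carries a second amino group and a methyl group, and that methyl group closes the chain.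

Where do the two reacting hydrogens sit? H7 stands on carbon and H3 on oxygen, and C7 and O3 are bonded to each other. Which bond is new? H3-H7 forms, and it is the one bond that forms. Which bonds are lost? C7-H7 breaks and O3-H3 breaks. And C7-O3? It rises to a double bond.

What do you have on the product side? There are two molecules: a hydrogen molecule, made of H3 and H7, and an amide, in which C7 bears the doubly bonded O3, the amino group and the middle carbon. At the saddle point the reacting atoms form a ring of four atoms.

In this class one molecule passes through the saddle point; level, geometries and harmonic frequencies: B3LYP-D3(BJ)/def2-SVP; an ideal gas, 298.15 K, 1 atm; barriers count from the minimum at the reactant end of the path. Three terms lead from the electronic barrier to the free energy of activation: zero-point energy, thermal enthalpy, and minus the temperature times the entropy, each as a change. For this step the calculation gives 64.5 kcal/mol in electronic energy and 58.2 kcal/mol in free energy: its correction is -6.3 kcal/mol. -5.9 kcal/mol is the median correction over 102 of the class's steps, and -6.9 kcal/mol to -5.4 kcal/mol holds four in five of them; the step told here lies inside that range. On a further step of the class take 5.9 kcal/mol off the electronic barrier and keep a margin of 1.0 kcal/mol: that held in at least four of five counted steps. Applied here the rule yields 58.6 kcal/mol, the calculation 58.2 kcal/mol; that leaves 0.4 kcal/mol, which is inside the margin.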